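`C[C:5](O)=[O:3].C#[C:8][C:1](=O)[OH:9]`

How high is the barrier when one carboxylic acid hands its alkyne carbon to another acid and leaves as carbon dioxide, and what does the transition state look like?

The forecaster pictured one cyclic event: one acid would lose carbon dioxide as C1-C8 broke, C8 would attack C5 of the other acid, and H9 would move from O9 to O3. Let us put names to the two molecules, because everything that follows uses them. Partner A is `C#[C:8][C:1](=O)[OH:9]`, which bears C1, H9, C8 and O9, and partner B is `C[C:5](=[O:3])O`, which bears O3 and C5.

Now take the drawings slowly, as you would at your desk. In partner A, C1 is joined to C8, the inner carbon of the alkyne, and O9 carries H9. In partner B, C5 carries the methyl group, a hydroxyl group and the doubly bound O3. Count what must happen: two bonds form, C5-C8 and O3-H9, and two break, C1-C8 and O9-H9. Two bonds change order as well: C5-O3 drops to a single bond and C1-O9 rises to a double bond. The reacting atoms C8, C1, O9, H9, O3 and C5 form a ring of six atoms at the transition state. In the drawn product, C5 bears the methyl group, two hydroxyl groups and the alkyne carbon C8, and C1 stands between two oxygens in carbon dioxide.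

From here the forecaster went on to the cost. The forecaster judged the carbonyl at C5 a poor electrophile, with its neighbouring hydroxyl group donating into it. It reasoned that breaking a carbon-carbon sigma bond would be costly. It expected that adding a carbanion-like carbon to an unactivated carbonyl would be costly too. It thought the moving proton would ease the making of the carbon with two hydroxyl groups. It reasoned that the barrier would still have to pay for both costs.

The forecaster then turned to the shape of the transition state. The forecaster assumed that bond breaking and bond making would run in synchrony. It concluded that the transition state should sit near the middle of the path. The forecaster expected that C5-C8 would still be short of a full single bond. It expected O9-H9 to be stretched, with H9 roughly shared between the two oxygens.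

Now for the calculation. Throughout, barriers are counted from the complex of the two partners; unless something else is named they are given in electronic energy, in the gas phase, at ωB97M-V/def2-TZVP//B3LYP-D3(BJ)/def2-SVP. The frontier orbitals are a good place to begin: the gap from the HOMO of partner B to the LUMO of partner A at B3LYP-D3(BJ)/def2-SVP, 6.0 eV, is smaller than the gap from the HOMO of partner A to the LUMO of partner B at B3LYP-D3(BJ)/def2-SVP, 8.2 eV. Next comes the price of deforming the two partners: the electronic distortion energy of partner A at B3LYP-D3(BJ)/def2-SVP in the gas phase, 91.1 kcal/mol, is larger than that of partner B, 27.1 kcal/mol. Against this stands an electronic interaction energy of -81.2 kcal/mol between the two distorted partners at the transition state at B3LYP-D3(BJ)/def2-SVP in the gas phase.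

With those pieces in hand, we can ask how high the step climbs. One count gives a barrier in electronic energy above the separated molecules at B3LYP-D3(BJ)/def2-SVP in the gas phase that comes to 37.1 kcal/mol. A second count gives a barrier in electronic energy above the complex of the two partners at ωB97M-V/def2-TZVP//B3LYP-D3(BJ)/def2-SVP in the gas phase that comes to 51.4 kcal/mol. The blind forecast of 41.0 kcal/mol for the barrier in electronic energy above the complex of the two partners at ωB97M-V/def2-TZVP//B3LYP-D3(BJ)/def2-SVP in the gas phase lies 10.4 kcal/mol under the calculated value. The overall balance of the step is a reaction energy of -0.1 kcal/mol in electronic energy between the minima at the two ends of the path at ωB97M-V/def2-TZVP//B3LYP-D3(BJ)/def2-SVP in the gas phase.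

Let us walk around the ring at the saddle point, which carries a single imaginary frequency of 594i cm-1. The optimised structure has C5-C8 at 1.91 Å at the transition state, with C5-C8 at 1.49 Å at the product end of the path set beside it. The blind forecast of 2.05 Å for C5-C8 at the transition state is 0.14 Å longer than the calculated value and counts as a hit.

The bond that gives up the proton comes next. Here the structure has O9-H9 at 1.46 Å, with O9-H9 at 0.99 Å at the reactant end of the path set beside it. The blind forecast of 1.20 Å for O9-H9 at the transition state is 0.26 Å shorter than the calculated value.

Two lengths remain to complete the ring. At the oxygen taking up the proton we find O3-H9 at 1.04 Å, alongside O3-H9 at 0.97 Å at the product end of the path. At the bond that releases carbon dioxide, the path runs from C1-C8 at 1.47 Å at the reactant end of the path to C1-C8 at 1.75 Å at the transition state.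

Lengths are one measure, and you need a second for the look of the structure: by bond order is meant the Wiberg bond order in the IAO basis, by charge the IAO charge, at B3LYP-D3(BJ)/def2-SVP. Take the two carbon-carbon bonds: C5-C8 has covered 49% of the way to its product bond order at the transition state, and C1-C8 has covered 40% of the way to its product bond order. Now take the two bonds to H9: O3-H9 has covered 71% of the way to its product bond order, and O9-H9 has covered 73% of the way to its product bond order. The structure as a whole has a synchronicity of 0.85 at the transition state. The four forming and breaking bonds have made 58% of their change in bond order on average at the transition state. The blind forecast that the transition state would be central holds: this is a central transition state.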